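A: In `O=[N+]([O-])c1ccc([C:5]2=[CH:3][C@@H:9]3O[C@H:1]2[CH:7]=[CH:8]3)cc1>>O=[N+]([O-])c1ccc([C:5]#[CH:3])cc1.o1[cH:9][cH:8][cH:7][cH:1]1` two bonds have to break, C9-C3 and C1-C5, and no bond is made between atoms that were separate.

B: Where do those two bonds sit in the drawn reactant, `O=[N+]([O-])c1ccc(C2=C[C@H]3C=C[C@@H]2O3)cc1`?

A: C1 and C9 are the bridgehead carbons. Three bridges run between them: the oxygen alone, the pair C7 and C8, and the pair C5 and C3.

B: And the double bonds?

A: One is C5-C3 and the other is C8-C7. C5 carries the nitrophenyl group, with the nitro group para on the benzene ring, and C3 carries a hydrogen. C7, C8, C1 and C9 carry one hydrogen each. The six carbons C1, C5, C3, C9, C8 and C7 form a ring, and the oxygen spans it from C1 to C9.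

B: So the two bonds that break are the ones tying the C5 and C3 bridge to the bridgeheads?

A: Yes. Cut C9-C3 and C1-C5 and that bridge leaves as a unit of two carbons, with the nitrophenyl group still on C5. C5-C3 becomes a triple bond, which gives `C#Cc1ccc([N+](=O)[O-])cc1`.

B: What stays behind?

A: A ring of five atoms: C1, C7, C8, C9 and the oxygen, which keeps both its bonds to carbon. C9-C8 rises to a double bond. C7-C1 rises to a double bond as well, and C8-C7 drops to a single bond. That ring is `c1ccoc1`, furan.

B: Then the drawn step is the reverse of a Diels-Alder addition of furan to the alkyne?

A: Yes, read from right to left it is that addition.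

B: How high is the step?

A: Energies are electronic, at B3LYP-D3(BJ)/def2-SVP; the barrier is counted from the minimum at the reactant end of the path; each number in a solvent rests on single points at the gas-phase geometries and is set against the gas phase; 0.5 kcal/mol or less counts as about the same. The calculation gives the step a barrier of 33.6 kcal/mol in the gas phase.

B: In acetonitrile the conductor-like model raises the barrier by 0.2 kcal/mol and SMD raises it by 0.6 kcal/mol: the first counts as about the same as in the gas phase.

A: In toluene the conductor-like model raises the barrier by 0.2 kcal/mol and SMD raises it by 0.4 kcal/mol: both count as about the same as in the gas phase.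

B: In the conductor-like model the barrier comes out about the same in acetonitrile and in toluene: 0.0 kcal/mol apart.

A: Charges are IAO charges.

B: The labelled atoms are the bridgeheads C1 and C9 and the alkene carbons C5, C3, C7 and C8; C9-C3 and C1-C5 break, C5-C3 becomes a triple bond, C9-C8 and C7-C1 rise to double bonds, and C8-C7 drops to a single bond.

A: The labelled atoms bear about as much charge, whatever its sign, at the transition state as at the reactant end of the path. Of every 100 steps computed alike whose labelled atoms bear about as much charge, signs aside, at the transition state, acetonitrile in the conductor-like model lowers the barrier in 46, leaves it about the same in 36 and raises it in 18: this step is one of the 36 with about the same barrier; in SMD acetonitrile raises this step's barrier. On the same geometries the more reliable ωB97M-V/def2-TZVP gives this step a gas-phase barrier of 42.0 kcal/mol.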